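Which bonds have to be made and broken in this reaction: `C[C:4](=[O:5])[N-:6][N+:1]#[C:7]c1ccc(Br)cc1>>C[c:4]1[o:5][c:7](-c2ccc(Br)cc2)[n:1][n:6]1`?

Let us start with C7-O5, the one new bond, and with the three bonds that change order: N6-C4, C7-N1 and C4-O5. As drawn, from left to right, this step is a ring closure of an N-acyl nitrile imine to a 1,3,4-oxadiazole.

Now take the reactant along its chain. It is one open chain carrying two formal charges: minus on N6 and plus on N1. At one end stands the acyl part, where C4 bears a methyl group, is double-bonded to O5 and is singly bonded to N6. N6 is bonded to N1, and N1 is triple-bonded to C7. At the other end, C7 bears a phenyl ring with a bromine para to it. O5 is terminal, bonded to C4 alone, and C7 has no oxygen neighbour in the reactant. The phenyl ring is the only ring in this molecule.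

To answer the second half of your question: as drawn, no bond is broken outright. Every atom keeps its neighbours, and O5 and C7 acquire each other. C7-O5 closes a five-membered ring of O5, C4, N6, N1 and C7. In that ring, C4-O5 drops to a single bond, N6-C4 rises to a double bond, and C7-N1 drops from a triple to a double bond. The methyl group stays on C4, the bromophenyl ring stays on C7, and both formal charges are gone.

Gas phase, electronic energies, barriers from the reactant at its lowest located minimum; the geometries come from B3LYP-D3(BJ)/def2-SVP. Between B3LYP/def2-SVP and B3LYP-D3(BJ)/def2-SVP this step's barrier moves by -1.1 kcal/mol: from 7.0 kcal/mol to 5.9 kcal/mol. For that change the class's median is -1.1 kcal/mol over 97 steps computed alike; eight of ten lie between -1.2 kcal/mol and -0.8 kcal/mol; this step lies inside that span. In eight of ten or more of these steps the class's median, added to the barrier at B3LYP/def2-SVP, gave the barrier at B3LYP-D3(BJ)/def2-SVP to within 0.3 kcal/mol: on a next step of the class computed alike allow for that much. For this step too the sum came within the allowance: 5.9 kcal/mol, 0.0 kcal/mol from its barrier at B3LYP-D3(BJ)/def2-SVP; without the median added the miss is 1.1 kcal/mol; this step is itself among the 97 steps counted.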